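`C[C:5]1=[C:2](O)N[CH2:4][C:9]1=[O:8]`

Question: which bonds change in this step, and how far is its barrier corrected?

In the reactant as drawn, a hydroxyl group sits on C2, a methyl group on C5, a ring nitrogen bearing one hydrogen between C2 and C4, and the ketone oxygen O8 on C9: `C[C:5]1=[C:2](O)N[CH2:4][C:9]1=[O:8]>>C[C:5](=[C:9]=[O:8])[C:2]1(O)N[CH2:4]1`.

In this step a carbon-carbon bond forms, a carbon-carbon bond breaks, a carbon-carbon single bond becomes a double bond and a carbon-carbon double bond becomes a single bond; the steps of its class, steps that start from one molecule, taken from two public data sets and computed anew, all share this pattern of bonds between the same elements. Membership goes by the changing bonds and by which of them share an atom, not by what else the molecule bears; the largest member has 10 non-hydrogen atoms.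

The reactant is a five-membered ring made up of C2, C5, C9, C4 and the nitrogen. C2 and C5 are the two carbons of its double bond, one bearing the hydroxyl group and the other the methyl group. C9 is the ketone carbon, flanked by C5 and C4. C4 is a methylene carbon, bonded to the ring nitrogen and to C9.

In the step, C4-C9 breaks and C4-C2 forms, in exchange of one carbon partner of C4 for another. C2-C5 drops to a single bond, and C9-C5 rises to a double bond. At the saddle point, C2, C4, C5 and C9 form a four-membered ring, and O8 lies outside it.

The product holds a new three-membered ring of C2, C4 and the nitrogen. C2 now bears the hydroxyl group and C5 as well as its two ring bonds. C9 stands outside any ring, doubly bonded to both C5 and O8, which makes this end of the product a ketene bearing the methyl group on C5.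

In this class one molecule passes through the saddle point; its barriers here are measured from the minimum at the reactant end of the path, at B3LYP-D3(BJ)/def2-SVP, on that level's own geometries and harmonic frequencies, the gas ideal at 1 atm, 298.15 K. Zero-point energy, thermal enthalpy and entropy all change on the way up; the first two changes, and minus the temperature times the third, make the electronic barrier a free energy of activation. This step has an electronic barrier of 80.7 kcal/mol; in free energy it stands at 78.0 kcal/mol: a correction of -2.7 kcal/mol. The entropy term alone comes to -0.2 kcal/mol: a single molecule keeps its translation and nearly all its rotation on the way to the saddle point. -2.1 kcal/mol is the median correction over 812 of the class's steps, and -3.8 kcal/mol to -0.1 kcal/mol holds four in five of them; the step told here lies inside that range. Taking 2.1 kcal/mol off the electronic barrier of each of these steps gave the one in free energy to within 2.0 kcal/mol in at least four cases in five: the margin to keep. What the median correction gives here, 78.6 kcal/mol, misses the computed 78.0 kcal/mol by 0.6 kcal/mol: inside the margin.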